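`O=[C:6]1[CH2:7][CH:2]=[C:8](c2ccc(Cl)cc2)[CH2:1][O:5]1`

The bonds to be made and broken come down to this: C7-C6 breaks, C1-O5 breaks, and no new bond joins atoms that start apart. The full change, with its labels, is `O=[C:6]1[CH2:7][CH:2]=[C:8](c2ccc(Cl)cc2)[CH2:1][O:5]1>>O=[C:6]=[O:5].Clc1ccc([C:8]([CH:2]=[CH2:7])=[CH2:1])cc1`.

The reactant is `O=C1CC=C(c2ccc(Cl)cc2)CO1`. With labels it reads `O=[C:6]1[CH2:7][CH:2]=[C:8](c2ccc(Cl)cc2)[CH2:1][O:5]1`. Going round the ring from the carbonyl carbon C6, one meets the methylene carbon C7, the alkene carbon C2 with its one hydrogen, the alkene carbon C8, the methylene carbon C1 and the ring oxygen O5, which is bonded to C6. C6 also carries an unlabelled carbonyl oxygen, and C6, O5 and this oxygen make up the ester group of the ring. C8 carries the one substituent on the ring, a para-chlorophenyl group; C7 and C1 each carry two hydrogens.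

The ring opens into two molecules. O5-C6 rises to a double bond, and C6 leaves with its two oxygens as carbon dioxide, `O=C=O`. The other four ring atoms stay joined as a chain in the order C7, C2, C8, C1, and this chain is the carbon skeleton of the diene `[CH2:7]=[CH:2][C:8](=[CH2:1])c1ccc(Cl)cc1`. Within it, C7-C2 rises to a double bond, C8-C1 rises to a double bond, and C2-C8 drops to a single bond.

C7 and C1 are now the two terminal methylene ends of the diene, and C2 keeps its one hydrogen. The para-chlorophenyl group remains on C8, an inner carbon of the diene, with C1 and C2 as its neighbours in the chain. Chlorine stays on the aryl ring, para to the link to C8.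

For this reaction's class there is a card, counted over 34 reactions that we computed ourselves; as drawn, each is a retro-hetero-Diels-Alder loss of carbon dioxide from a 3,6-dihydro-2-pyranone to a diene, and each has a path that joins its two ends; all of them start from a 3,6-dihydro-2-pyranone with a group at position 5. A barrier counts from the minimum at the reactant end of the path; all energies are electronic, at ωB97M-V/def2-TZVP//B3LYP-D3(BJ)/def2-SVP in the gas phase. Eight of ten barriers of the card lie between 44.6 kcal/mol and 47.2 kcal/mol; the median is 46.3 kcal/mol. As an estimate for a member left out, the median of the others has a mean absolute error of 0.8 kcal/mol; for 85% of the members it lies within two kcal/mol. Left out in its turn, this reaction is given 46.3 kcal/mol. The barrier from the calculation itself is 46.4 kcal/mol. Among the card's barriers this one lies inside the span that holds eight of ten. The estimate is 0.1 kcal/mol too low; this miss is smaller than the card's mean error, 0.8 kcal/mol. At the saddle point, for C7-C6 the card's middle eight tenths run from 1.77 Å to 1.82 Å, the card's estimate is 1.79 Å, the calculated length 1.80 Å; for C1-O5 the card's middle eight tenths run from 2.13 Å to 2.18 Å, the card's estimate is 2.16 Å, the calculated length 2.15 Å. The saddle point is central, judged by how far the bond changes have come.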